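Notes to self, the step as drawn: `COC(=O)OC[CH2:4][C:3](=O)[CH:7]=[N+:6]=[N-:2]>>COC(=O)OC[CH2:4][CH:7]=[C:3]=O.[N:6]#[N:2]`. C3 is a ketone carbonyl carbon, with the methylene C4 on one side and C7 on the other. C7 is the carbon of a diazo group: it carries one hydrogen and is bonded to N6. N6 bears the formal plus charge and the terminal N2 bears the formal minus charge. C4 heads a two-carbon chain that ends in a methyl carbonate, attached through an oxygen.

As drawn, from left to right, this step is a Wolff rearrangement.

The left side is one molecule, a diazo ketone carrying that carbonate chain. The right side is two molecules: a ketene whose two carbons are C7 and C3, and dinitrogen, made up of N6 and N2. New on the product side: C4-C7, which forms. Gone: C4-C3, which breaks, and C7-N6, which breaks too. That makes one bond formed and two broken. C3-C7 rises to a double bond. N6-N2 is drawn double on the left and triple on the right. The formal charge pair on the left has no counterpart on the right, where neither product carries a formal charge.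

The two reaction energies told here are taken between the separate, relaxed molecules of the two sides, as the product side's energy less the reactant side's; throughout this class one molecule becomes two; the level is B3LYP-D3(BJ)/def2-SVP in the gas phase, for geometries and harmonic frequencies too. The electronic reaction energy of this step, -21.5 kcal/mol, becomes -24.6 kcal/mol with zero-point energy: the correction amounts to -3.1 kcal/mol. Zero-point energy is what vibrations hold even at absolute zero; where one molecule splits, some of its vibrations turn into translation and rotation of the two parts, which takes from the product side's zero-point energy. Whatever the class, over 8,144 computed steps in which one molecule becomes two, the largest with 24 non-hydrogen atoms, -3.8 kcal/mol is the median correction, and from -5.0 kcal/mol to -2.4 kcal/mol lie four in five; for any such step of a class not counted here: take 3.8 kcal/mol off its electronic reaction energy; margin 1.4 kcal/mol. Within the class, over 110 counted steps, the correction has its median at -2.9 kcal/mol; -3.0 kcal/mol to -2.7 kcal/mol holds four of five; this step's own correction lies under that range. Knowing the class sharpens the estimate: take 2.9 kcal/mol off the electronic reaction energy of a further step to reach the one with zero-point energy, margin 0.2 kcal/mol, that range's farthest reach from its median; both margins are on the correction between the two kinds of energy, neither on the level's own error. Here the rule by the count of molecules yields -25.3 kcal/mol and the calculation -24.6 kcal/mol: a gap of 0.7 kcal/mol, inside that rule's margin of 1.4 kcal/mol. By the class's rule the estimate is -21.5 kcal/mol less 2.9 kcal/mol, or -24.4 kcal/mol: a gap of 0.2 kcal/mol to the computed -24.6 kcal/mol, inside that rule's margin of 0.2 kcal/mol; here the class's rule comes nearer; since the class's margin is the longer side of the class's range, a step beyond the end nearer the median can still lie inside that margin. This step's electronic reaction energy is better taken from ωB97M-V/def2-TZVP, which on the same geometries gives -33.8 kcal/mol.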